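Let us put the step on the board and look at what sits on the reacting atoms: `COC(=O)c1ccc([C@@H:5]2[CH:7]=[CH:6][CH2:3][S@:9](=O)[O:4]2)cc1>>COC(=O)c1ccc(/[CH:5]=[CH:7]\[CH:6]=[CH2:3])cc1.O=[S:9]=[O:4]`. C5 carries a hydrogen and the aryl ring, with the ester group at the para position of that ring. C5 is also bonded to the ring oxygen O4, and O4 is bonded to S9. S9 carries the second oxygen, and its other bond goes to C3, a methylene carbon. C3 is bonded to C6, C6 is doubly bonded to C7, and C7 is bonded to C5. The ring as drawn has six members.

As drawn, from left to right, this step is a retro-hetero-Diels-Alder loss of sulfur dioxide from a sultine to a diene. Two bonds break, C3-S9 and C5-O4. On the product side, C3-C6 and C7-C5 have each risen to a double bond, C6-C7 drops to a single bond, and O4-S9 rises to a double bond.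

How high is the saddle point of this step, and how much does the number depend on the level at which we ask? The saddle point and the minima on both sides are optimised at B3LYP-D3(BJ)/def2-SVP, and each other level is a single point on those geometries. The level is B3LYP-D3(BJ)/def2-SVP in the gas phase and the energies are given in electronic energy, unless something else is named; a barrier is counted from the reactant at its lowest located minimum. The path computed for this step runs through the exo saddle point.

We begin with the dispersion term on its own. At B3LYP-D3(BJ)/def2-SVP, in electronic energy, the D3(BJ) dispersion term lowers the barrier, counted from the reactant at its lowest located minimum, by 2.1 kcal/mol. Now we take a second basis set on the same functional. Set against B3LYP-D3(BJ)/def2-SVP, B3LYP-D3(BJ)/def2-TZVP//B3LYP-D3(BJ)/def2-SVP lowers the barrier, counted from the reactant at its lowest located minimum, by 4.1 kcal/mol, both in electronic energy in the gas phase. A second functional comes next, with two basis sets. Set against B3LYP-D3(BJ)/def2-SVP, M06-2X/6-31G(d)//B3LYP-D3(BJ)/def2-SVP raises the barrier, counted from the reactant at its lowest located minimum, by 9.4 kcal/mol, both in electronic energy in the gas phase. Set against B3LYP-D3(BJ)/def2-SVP, M06-2X/def2-TZVP//B3LYP-D3(BJ)/def2-SVP raises the barrier, counted from the reactant at its lowest located minimum, by 6.3 kcal/mol, both in electronic energy in the gas phase. Then we take a third functional. Set against B3LYP-D3(BJ)/def2-SVP, ωB97X-D/def2-SVP//B3LYP-D3(BJ)/def2-SVP raises the barrier, counted from the reactant at its lowest located minimum, by 8.9 kcal/mol, both in electronic energy in the gas phase.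

Now we write the barriers themselves on the board, in the same order of levels. In the calculation, the barrier in electronic energy above the reactant at its lowest located minimum in the gas phase, always with the saddle point and the minima on both sides as optimised at B3LYP-D3(BJ)/def2-SVP, comes to 20.7 kcal/mol at B3LYP-D3(BJ)/def2-SVP, 22.8 kcal/mol at B3LYP/def2-SVP, 16.6 kcal/mol at B3LYP-D3(BJ)/def2-TZVP, 30.2 kcal/mol at M06-2X/6-31G(d), 27.0 kcal/mol at M06-2X/def2-TZVP and 29.6 kcal/mol at ωB97X-D/def2-SVP.

What separates the two sides of the step, taken as separate molecules? We list the reaction energies in the same order. For the step as drawn, the calculation gives a 12.6 kcal/mol reaction energy in electronic energy between the separate, relaxed molecules of the two sides at B3LYP-D3(BJ)/def2-SVP in the gas phase. Beside it we write a 4.9 kcal/mol reaction energy in electronic energy between the separate, relaxed molecules of the two sides at B3LYP/def2-SVP//B3LYP-D3(BJ)/def2-SVP in the gas phase. The third entry is a 1.4 kcal/mol reaction energy in electronic energy between the separate, relaxed molecules of the two sides at B3LYP-D3(BJ)/def2-TZVP//B3LYP-D3(BJ)/def2-SVP in the gas phase. Then comes a 17.0 kcal/mol reaction energy in electronic energy between the separate, relaxed molecules of the two sides at M06-2X/6-31G(d)//B3LYP-D3(BJ)/def2-SVP in the gas phase. The next line on the board holds an 8.4 kcal/mol reaction energy in electronic energy between the separate, relaxed molecules of the two sides at M06-2X/def2-TZVP//B3LYP-D3(BJ)/def2-SVP in the gas phase. The list closes with a 14.9 kcal/mol reaction energy in electronic energy between the separate, relaxed molecules of the two sides at ωB97X-D/def2-SVP//B3LYP-D3(BJ)/def2-SVP in the gas phase.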